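How far has each reacting bond changed at the transition state of this step, and what is the barrier? Let us put the step on the board: `c1c(O)cc(cc1)-c1nc2c(nc1-c1cc(ccc1)O)[n:2]cnc2N.[CH3:1][Br:8]>>c1(-c2cc(O)ccc2)c(nc2c(nc[n+:2](c2n1)[CH3:1])N)-c1cccc(O)c1.[Br-:8]`. The change drawn is an SN2 attack on an alkyl halide by the ring nitrogen of a pyridine-type heteroarene. Now we read the drawing. On the left stand two neutral molecules; on the right stand a ring cation and a bromide anion. One bond forms, N2-C1, and one breaks, C1-Br8. The carbon C1 carries three hydrogens in both drawings. N2 belongs to a six-membered ring fused to a second six-membered ring, and it has a ring carbon on each side. The amino group stands on the ring that holds N2, and the two hydroxyphenyl groups stand on neighbouring carbons of the other ring. In the product N2 bears the formal positive charge. Three questions go up on the board. How long are the two bonds at the saddle point? How far has each changed there? And which partner gives electrons?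

We take the geometry in hand. The optimised structure has lengths of 1.95 Å for N2-C1 and 2.55 Å for C1-Br8 in the transition structure. Beside these we set C1-Br8 measuring 1.95 Å in the path's first minimum and N2-C1 measuring 1.48 Å at the end of the path. For the second question we need bond orders, and GFN2-xTB provided the Wiberg bond orders and the charges. Here we read a bond order of 0.41 for N2-C1 in the transition state and a bond order of 0.49 for C1-Br8. On the third question, the substrate has given up charge at the saddle point, and the bromomethane has taken up charge at the transition state. That leaves the height. The source of the energies and geometries is the neural network potential OrbMol v2. Numbers mean gas-phase free energy (Grimme's treatment of low modes, at 298 K and 1 atm), counted from the separated molecules, except where stated. The calculation gives this step a 36.0 kcal/mol barrier. The path was traced from one initial conformer. The potential imitates ωB97M-V/def2-TZVPD.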